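`N[NH:2][CH2:7][C@@H:5](O)[CH:9]=O`

N2-C9 forms, C5-C9 breaks and C7-N2 breaks in this reaction: `N[NH:2][CH2:7][C@@H:5](O)[CH:9]=O>>O[CH:5]=[CH2:7].N[NH:2][CH:9]=O`.

In this step a carbon-nitrogen bond forms, a carbon-carbon bond breaks, a carbon-nitrogen bond breaks and a carbon-carbon single bond becomes a double bond; the steps of its class, steps that start from one molecule, taken from two public data sets and computed anew, all share this pattern of bonds between the same elements. The sorting looks at the changing bonds and at which of them share an atom, at nothing beyond in the molecule; the members hold up to 10 non-hydrogen atoms.

What is the starting molecule? It is `N[NH:2][CH2:7][C@@H:5](O)[CH:9]=O`, an open-chain aldehyde with a hydrazine end. The terminal amino group stands on N2, which carries one hydrogen and is bonded to the methylene carbon C7. C7 is bonded to the stereocentre C5, which bears a hydroxyl group and one hydrogen. C5 is in turn bonded to C9, the aldehyde carbon.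

What do these changes do to the chain? The hydrazine nitrogen N2 is lost from the methylene carbon C7, and the aldehyde carbon C9 is cut from C5. C5-C7 rises to a double bond.

What shape do the reacting atoms take at the saddle point? There N2, C7, C5 and C9 form a ring of four atoms.

What comes out? Two molecules: the enol `[CH2:7]=[CH:5]O`, whose hydroxyl-bearing C5 now stands in a new double bond, and `N[NH:2][CH:9]=O`, whose carbonyl carbon C9 now bears N2.

The two barriers told here count from the minimum at the reactant end of the path; in this class one molecule passes through the saddle point; all at B3LYP-D3(BJ)/def2-SVP in the gas phase, the geometries and harmonic frequencies too. The energy that vibrations keep at absolute zero, the zero-point energy, differs between starting point and saddle point: that difference is added to the electronic barrier. -2.2 kcal/mol: that is the correction of this step, whose barrier is 56.9 kcal/mol in electronic energy and 54.7 kcal/mol with zero-point energy. Counted over 387 of the class's steps, the correction has a median of -2.6 kcal/mol; the middle four fifths reach from -3.4 kcal/mol to -1.6 kcal/mol; the step told here lies inside that range. An estimate for a further step of the class: its electronic barrier with 2.6 kcal/mol taken off, give or take 1.0 kcal/mol; at least four counted steps in five bear that out. Checked on this step itself: 54.3 kcal/mol from the rule, 54.7 kcal/mol from the calculation, a distance of 0.4 kcal/mol, inside the margin.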